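`[BH3-:4][NH3+:3].C[C:2](C)=[N:7]c1ccccc1F`

The bonds to make and break run between the named atoms H3, N7, H4, C2, N3 and B4 of this drawing: `[BH3-:4][NH3+:3].C[C:2](C)=[N:7]c1ccccc1F>>[BH2:4][NH2:3].C[CH:2](C)[NH:7]c1ccccc1F`. As drawn, from left to right, this step is a transfer of two hydrogens from an amine borane to an imine.

Two molecules stand on the left. The amine borane `[BH3-:4][NH3+:3]` has boron B4 joined to nitrogen N3, with three hydrogens on each of them, among these H4 on B4 and H3 on N3. As drawn, B4 carries a formal negative charge and N3 a formal positive one. The imine `C[C:2](C)=[N:7]c1ccccc1F` has C2 double-bonded to N7. C2 bears two methyl groups, and N7 bears a benzene ring with a fluorine on the ring carbon next to the one attached to N7.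

On the right, `[BH2:4][NH2:3]` has two hydrogens on B4 and two on N3, and neither atom carries a formal charge. The other product, `C[CH:2](C)[NH:7]c1ccccc1F`, is an amine. H3 passes from N3 to N7, and H4 passes from B4 to C2. H3-N7 and H4-C2 are the two new bonds, while H3-N3 and B4-H4 are lost. C2-N7 drops to a single bond. In the amine, C2 holds the former H4, N7 and the two methyl groups, and N7 holds the former H3, C2 and the ring.

Reaction energies are differences between the separate, relaxed molecules of the two sides; electronic energies in the gas phase are used throughout; the geometries come from B3LYP-D3(BJ)/def2-SVP and stay the same at both levels. At B3LYP-D3(BJ)/def2-SVP this step's reaction energy is -29.1 kcal/mol; at B3LYP-D3(BJ)/def2-TZVP it is -28.0 kcal/mol; the shift is +1.1 kcal/mol. In this class, with 127 steps counted, the same change of level shifts the reaction energy by +1.1 kcal/mol in the median, by +0.5 kcal/mol to +1.8 kcal/mol in eight of ten; this step is among those counted and lies inside that span. Given a further step of the class, the estimate of the reaction energy at B3LYP-D3(BJ)/def2-TZVP is the value at B3LYP-D3(BJ)/def2-SVP plus 1.1 kcal/mol, allowing 0.7 kcal/mol (how far the span above reaches from its median); the margin is on the shift between the two levels alone, not on how accurate either level is. Worked on this step, -29.1 kcal/mol plus 1.1 kcal/mol makes -28.0 kcal/mol: the value at B3LYP-D3(BJ)/def2-TZVP, to the tenth.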